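Which bonds have to be made and which broken in `O=c1o[cH:5][cH:9][c:1](C(F)(F)F)[cH:6]1.CS[C:7]#[CH:8]>>CS[C:7]1=[CH:8][C@H:6]2C(=O)O[C@@H:5]1[CH:9]=[C:1]2C(F)(F)F`?

As drawn, from left to right, this step is a Diels-Alder reaction of a 2-pyrone with an alkyne.

The bonds to be made are C6-C8 and C5-C7, and no bond breaks as drawn. The remaining changes are changes of bond order. Start with the pyrone, `O=c1[cH:6][c:1](C(F)(F)F)[cH:9][cH:5]o1`. Its ring has six atoms: the carbonyl carbon, the ring oxygen, then C5, C9, C1 and C6 in turn, and C6 closes back onto the carbonyl carbon. C5 bears a hydrogen and is joined to the ring oxygen. C9 bears a hydrogen. C1 bears the trifluoromethyl group. C6 bears a hydrogen and is joined to the carbonyl carbon. So the two reacting ends of the pyrone, C5 and C6, stand on either side of the ring's ester group. In one way of drawing the ring, C5-C9 and C6-C1 are double bonds, joined by the single bond C1-C9.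

The alkyne, `[CH:8]#[C:7]SC`, has two carbons joined by a triple bond. C7 bears a sulfur atom with a methyl group on it, and C8 bears a hydrogen. The hydrogen-bearing C8 bonds to C6, and the sulfur-bearing C7 bonds to C5. C1-C9 rises to a double bond. C6-C1 and C9-C5 each drop to a single bond. C8-C7 drops to a double bond.

The product, `CS[C:7]1=[CH:8][C@H:6]2C(=O)O[C@@H:5]1[CH:9]=[C:1]2C(F)(F)F`, holds a new six-membered ring of carbons, and the ester group spans C5 and C6 as a bridge across it.

Counted from the separated molecules; in this class two molecules meet at the saddle point; all at B3LYP-D3(BJ)/def2-SVP in the gas phase, the geometries and harmonic frequencies too. Zero-point energy is what a molecule's vibrations keep at absolute zero; a barrier takes in its change from starting point to saddle point. A correction of +0.7 kcal/mol leads from 14.9 kcal/mol in electronic energy to 15.6 kcal/mol with zero-point energy. 157 reactions counted for the class: a median correction of +0.7 kcal/mol, four in five between +0.5 kcal/mol and +1.0 kcal/mol. For a further reaction of the class: its electronic barrier plus 0.7 kcal/mol, margin 0.3 kcal/mol: enough in at least four of five counted reactions. For this reaction the sum is 15.6 kcal/mol, the computed barrier 15.6 kcal/mol: a gap of 0.0 kcal/mol, inside the margin.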